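Look at this step with me, and pretend you have nothing but the drawing: `C[Si](C)(C)C[C@H:7]([C:5](=[O:6])[O-:4])[N+:3](=[O:8])[O-:2]>>C[Si](C)(C)C/[CH:7]=[N+:3](/[O-:8])[O-:2].[C:5](=[O:6])=[O:4]`. The forecaster's first thought was that the nitro group would be the decisive substituent. As drawn, from left to right, this step is a loss of carbon dioxide from a nitroacetate anion.

What can you read straight off the drawing? C7 carries a hydrogen, a trimethylsilylmethyl group, the carboxylate carbon C5 and the nitrogen N3. The negative charge of the carboxylate is drawn on O4, and N3 is drawn with a positive charge, next to O2 with a negative one. On the right, C5-C7 breaks and carbon dioxide stands apart. O4-C5 rises to a double bond, C7-N3 rises to a double bond, and N3-O8 drops to a single bond. Both oxygens on N3 are drawn with a negative charge in the product, so the one net negative charge of the left side stays on the fragment that holds C7.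

Where does the electron pair go when the bond breaks? The forecaster reasoned that the nitro group would take it up. It thought that the charge would spread over the two oxygens already in the transition state. How easy should that make the cleavage? The forecaster expected a barrier below that of a simple aliphatic carboxylate. And how long should the bond be at the top? The forecaster reasoned that carbon itself would have to carry only a small share of the anionic charge, so the transition state should be reached with C5-C7 only moderately lengthened. And where on the path should the saddle point sit? The forecaster pictured a central transition state, midway between reactant and product.

Now open the calculation and take the bond that breaks. The optimised structures show a C5-C7 distance of 1.58 Å at the reactant end of the path and a C5-C7 distance of 2.29 Å at the transition state. The forecast of 2.05 Å for C5-C7 was 0.24 Å too short.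

Next, how high is the climb? Unless something else is named, an energy here is an electronic energy at ωB97M-V/def2-TZVP on geometries from B3LYP-D3(BJ)/ma-def2-SVP (with p functions on hydrogen) in a conductor-like polarizable continuum model of water and a barrier is counted from the reactant at its lowest located minimum; the geometries were optimised in that medium too. Take the medium to begin with: going from the gas phase to a conductor-like polarizable continuum model of water at B3LYP-D3(BJ)/ma-def2-SVP (with p functions on hydrogen), both on the geometries optimised in a conductor-like polarizable continuum model of water, in electronic energy, raises the barrier, counted from the reactant at its lowest located minimum, by 4.3 kcal/mol. And the height itself? In the calculation, on the geometries optimised at B3LYP-D3(BJ)/ma-def2-SVP (with p functions on hydrogen), the saddle point's and those of the minima on both sides, the barrier in electronic energy above the reactant at its lowest located minimum in a conductor-like polarizable continuum model of water comes to 15.6 kcal/mol at B3LYP-D3(BJ)/ma-def2-SVP (with p functions on hydrogen), 17.4 kcal/mol at M06-2X/def2-TZVP, 16.9 kcal/mol at PBE0-D3(BJ)/def2-TZVP, 18.2 kcal/mol at ωB97X-D/def2-TZVP and 19.4 kcal/mol at ωB97M-V/def2-TZVP. The blind forecast of 22.0 kcal/mol for the barrier in electronic energy above the reactant at its lowest located minimum at ωB97M-V/def2-TZVP//B3LYP-D3(BJ)/ma-def2-SVP (with p functions on hydrogen) in a conductor-like polarizable continuum model of water was 2.6 kcal/mol too high. What about the step as a whole? For the two sides the calculation has a 15.3 kcal/mol reaction energy in electronic energy between the separate, relaxed molecules of the two sides at ωB97M-V/def2-TZVP//B3LYP-D3(BJ)/ma-def2-SVP (with p functions on hydrogen) in a conductor-like polarizable continuum model of water.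

One question remains for you: how far have the bonds come at the saddle point? By bond order is meant the Wiberg bond order in the IAO basis, by charge the IAO charge, at B3LYP-D3(BJ)/ma-def2-SVP (with p functions on hydrogen). The saddle point has C5-C7 with a bond order of 0.21 at the transition state and C7-N3 with a bond order of 1.30. Around C5 stand O4-C5 with a bond order of 1.80 and C5-O6 with a bond order of 1.80. Around N3 stand N3-O8 with a bond order of 1.23 and N3-O2 with a bond order of 1.25. C5-C7 has made 76% of its change in bond order. Along the path the bonds change in one stage. The blind forecast that the transition state would be central does not hold: this is a late transition state.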